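What can be read off the drawing before any energy is known? The reactant `N#Cc1ccc([C@@H:1]2[CH:9]=[CH:8][CH2:4][C:3](=O)[O:5]2)cc1` is a six-membered lactone. C1 bears the aryl ring with its para cyano group and is joined to the ring oxygen O5 and to C9. C4 is a methylene group, set between the alkene carbon C8 and the carbonyl carbon C3. For the products `[CH2:4]=[CH:8]/[CH:9]=[CH:1]\c1ccc(C#N)cc1` and `O=[C:3]=[O:5]` to appear, C4-C3 breaks and C1-O5 breaks. C4-C8 rises to a double bond, C9-C1 rises to a double bond, O5-C3 rises to a double bond, and C8-C9 drops to a single bond.

How high should the climb be, judged from this alone? The forecaster reasoned that the loss of carbon dioxide is a thermally allowed reshuffling of six electrons with good overlap. It thought that the aryl group would help, because C1 should take on benzylic and allylic character as its bond to oxygen stretches. The forecaster argued that two sigma bonds must still be given up and partial charge built, so an accessible barrier was expected. On the energy balance the forecaster reasoned that carbon dioxide is a very stable leaving fragment and that trading sigma bonds for pi bonds should come out roughly even, so a clear release of energy was expected.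

Which number is meant by the barrier? A convention has to be fixed: barriers are counted from the reactant at its lowest located minimum; unless something else is named they are given in electronic energy, in the gas phase, at ωB97M-V/def2-TZVP//B3LYP-D3(BJ)/def2-SVP. With that settled, the calculation finds a barrier of 46.1 kcal/mol in electronic energy above the reactant at its lowest located minimum at ωB97M-V/def2-TZVP//B3LYP-D3(BJ)/def2-SVP in the gas phase. On the height of the saddle point, the blind forecast of 35.0 kcal/mol for the barrier in electronic energy above the reactant at its lowest located minimum at ωB97M-V/def2-TZVP//B3LYP-D3(BJ)/def2-SVP in the gas phase lies 11.1 kcal/mol under the calculated value. The balance between the two sides is the next thing to know, and the computed result is a reaction energy of 0.1 kcal/mol in electronic energy between the separate, relaxed molecules of the two sides at ωB97M-V/def2-TZVP//B3LYP-D3(BJ)/def2-SVP in the gas phase. The blind forecast of -12.0 kcal/mol for the reaction energy in electronic energy between the separate, relaxed molecules of the two sides at ωB97M-V/def2-TZVP//B3LYP-D3(BJ)/def2-SVP in the gas phase lies 12.1 kcal/mol under the calculated value.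

Does the starting point of the count matter? Followed back along the path, the saddle point stands at a barrier of 46.1 kcal/mol in electronic energy above the minimum at the reactant end of the path at ωB97M-V/def2-TZVP//B3LYP-D3(BJ)/def2-SVP in the gas phase.

What does the kind of energy change? Zero-point energy is the vibrational energy that a molecule keeps even in its lowest vibrational state. As a start, going from electronic energy to electronic energy with zero-point energy at B3LYP-D3(BJ)/def2-SVP in the gas phase lowers the barrier, counted from the reactant at its lowest located minimum, by 2.5 kcal/mol. For the thermal step, going from electronic energy to enthalpy at B3LYP-D3(BJ)/def2-SVP in the gas phase lowers the barrier, counted from the reactant at its lowest located minimum, by 2.3 kcal/mol. The harmonic treatment yields a barrier of 44.1 kcal/mol in free energy (harmonic, 1 atm) above the reactant at its lowest located minimum at ωB97M-V/def2-TZVP//B3LYP-D3(BJ)/def2-SVP in the gas phase. With the low modes handled after Grimme and the other standard state, the optimised structures give a barrier of 43.6 kcal/mol in free energy (low modes after Grimme, 1 M) above the reactant at its lowest located minimum at ωB97M-V/def2-TZVP//B3LYP-D3(BJ)/def2-SVP in the gas phase.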